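The bonds stay the same on both sides of this step, and the start and the end are drawn alike. The molecule is this one: `C1N(C)C[CH2:1][N:3]([CH2:4]1)[C:5](=[O:7])[C@H:2]1[NH:6]c2c(nc(SCCC)nc2N1CC1CCCCC1)Cl`

The moving part is C5-N3, the link between the carbonyl carbon C5 and the ring nitrogen N3 of the methylpiperazine. The motion is a turn around the carbon-nitrogen bond of a tertiary amide. Carbon C5 also carries O7 and the ring carbon C2, while N3 carries the ring methylene carbons C1 and C4, and H6 sits on a ring nitrogen bonded to C2. Behind both energies and geometries stands OrbMol v2, a neural network potential.

Given the structures, the kind of step and a remark on the starting form, and no number, the forecaster took the donation of the N3 lone pair into the carbonyl as the main cost of rotation, the cost of an ordinary dialkyl amide. The substituted carbon C2 was judged to crowd the ring methylene on its side, and twisting was thought to relieve part of that strain and lower the barrier. The nitrogens on C2 were read as withdrawing electrons, which made the carbonyl more eager for donation from N3 and raised the barrier a little. H6 was pictured leaning toward O7 at the start and then offering a weak contact to the freed lone pair of a pyramidal N3, which promised some stabilisation of the saddle. C4 and C1 looked nearly equivalent and the piperazine ring flexible, so the forecaster placed the end close to the start. The final call was a barrier somewhat under that of the ordinary amide, with C5-N3 stretched almost to a single bond at the saddle.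

The energies come first. Gas-phase electronic energy is meant, counted from the starting minimum. The path crosses a saddle point 17.3 kcal/mol above the start. A single initial conformer underlies the barrier. The forecast of 14.5 kcal/mol for the barrier lay 2.8 kcal/mol too low. End minus start comes to 0.1 kcal/mol, and the two count as level.

The torsions then trace the exchange of groups around the axis. At the outset C4 stands on the side of O7, and at the finish C1 does. At the outset the torsion angle O7-C5-N3-C1 is about 180°, at the top 61°, at the finish about 5°. At the outset the torsion angle O7-C5-N3-C4 is about 0°, at the top -65°, at the finish about 180°. At the top both groups on N3 lean toward O7, one on each face of the carbonyl plane.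

The bonds at C5 and the angles at N3 come next. C5-N3 goes from 1.35 Å through 1.43 Å at the top to 1.35 Å. The guess for the axis at the saddle point, 1.45 Å, ended up 0.02 Å too long. At the top the angle sum at N3 comes to about 335°; it is 360° at the outset and 360° at the finish. C5-O7 stands at 1.20 Å at the top, against 1.22 Å at the outset and 1.22 Å at the finish. At the top C5-C2 measures 1.53 Å; it is 1.54 Å at the outset and 1.55 Å at the finish. OrbMol v2 imitates ωB97M-V/def2-TZVPD.

Last come the ring hydrogen and the neighbouring bond. The distance H6···N3 is 3.0 Å at the outset, 2.2 Å at the top and 3.1 Å at the finish. A turn about C2-C5 comes with the motion. Just one of the two paths over the top was computed.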